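`CCC[C:2]1=[C:5](C(F)(F)F)[C@H:4]2CC[C@@H:7]1[C:8]2=[O:9]>>CCC[C:2]1=[CH:7]CC[CH:4]=[C:5]1C(F)(F)F.[C-:8]#[O+:9]`

`CC(=O)N(C)[C:2]1=[C:5](C(F)(F)F)[C@@H:4]2CC[C@H:7]1[C:8]2=[O:9]>>CC(=O)N(C)[C:2]1=[CH:7]CC[CH:4]=[C:5]1C(F)(F)F.[C-:8]#[O+:9]`

One class holds both reactions shown: taken from left to right as drawn, either one is a cheletropic loss of carbon monoxide from a cyclic ketone to a diene.

The single change between the two structures is the group on C2: a propyl group in the propyl member, an acetyl(methyl)amino group in the acetyl(methyl)amino member. The left-hand side of each reaction is one molecule, a bicyclic ketone whose six-membered carbon ring is spanned by a one-carbon carbonyl bridge. The right-hand side is two molecules: a six-membered ring with two carbon-carbon double bonds, and carbon monoxide. The same bonds change in both members. C4-C8 and C7-C8 break, and these are the two bonds that join the carbonyl carbon C8 to the ring. C4-C5 and C2-C7 are single bonds on the left and double bonds on the right. C5-C2 drops to a single bond. C8-O9, double in the ketone, is triple in carbon monoxide, with a formal negative charge on C8 and a formal positive charge on O9. On each side, the propyl group is joined to C2 through a methylene carbon, the acetyl(methyl)amino group through its nitrogen. C2 is an end of both C5-C2 and C2-C7, so the group stands on an atom whose bonds change. C2 is next to C7, which loses its bond to C8; C8 and C4 are further off.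

One definition serves both members: right-hand side less left-hand side, taken between the separate, relaxed molecules of the two sides; two reaction energies within 1.0 kcal/mol of each other are too close to call; otherwise the more negative one is named as the lower; the four numbers rest on the structures optimised in the gas phase; the four reaction energies are electronic energies, computed at B3LYP-D3(BJ)/def2-SVP.

In the gas phase the propyl member shows a reaction energy of 12.3 kcal/mol, the acetyl(methyl)amino member one of 14.6 kcal/mol; the two differ by 2.3 kcal/mol, with the propyl member the lower.

The propyl member has a reaction energy of 14.4 kcal/mol in a conductor-like polarizable continuum model of acetonitrile, the acetyl(methyl)amino member one of 14.3 kcal/mol; with a difference of 0.1 kcal/mol no lower member is named.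

On paper, the acetyl(methyl)amino member's reaction forwards and the propyl member's backwards add up to an exchange, whose energy is the acetyl(methyl)amino member's reaction energy less the propyl member's.

The step from the gas phase to the conductor-like model of acetonitrile changes the reaction energy of the propyl member by +2.1 kcal/mol and that of the acetyl(methyl)amino member by -0.3 kcal/mol; the difference between the two changes by 2.4 kcal/mol, from +2.3 kcal/mol to -0.1 kcal/mol.

Within the class (320 counted pairs from 264 reactions), the median sizes are 2.3 kcal/mol for the shift of a reaction energy and 0.4 kcal/mol for the change of a difference; in eight pairs out of ten the change stays at 0.9 kcal/mol or less; ranking is possible in the gas phase for 192 pairs: in the conductor-like model of acetonitrile the ranking comes out the same in 175, opposite in none, too close to call in 17; this pair is part of that count.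

On a further pair from this class, take the difference as it stands in the gas phase and use that value in the conductor-like model of acetonitrile: eight pairs out of ten stay within 0.9 kcal/mol; the ranking is kept in 175 of 192 ranked pairs; one reaction energy alone shifts by 2.3 kcal/mol in the median, at least double the 0.4 kcal/mol of a difference; what is measured is the change of medium, not the error of the continuum model.

This pair's own difference changes by 2.4 kcal/mol between the two settings, outside the rule's 0.9 kcal/mol; and a ranking is possible in the gas phase (the propyl member lower) but not in the conductor-like model of acetonitrile.

How often such an estimate holds was counted on some computed cases of the class; for further cases it may hold less often.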